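`[Cl:6][C:8][Cl:2].CC(C)[C:4]#[CH:1]`

Two chlorine atoms, Cl2 and Cl6, sit on C8, and they are the only groups on that carbon. On the other reactant, an isopropyl group sits on C4 and a hydrogen sits on C1. The isopropyl group joins C4 through its central carbon, which carries two methyl groups and one hydrogen. The reaction as drawn is `[Cl:6][C:8][Cl:2].CC(C)[C:4]#[CH:1]>>CC(C)[C:4]1=[CH:1][C@:8]1([Cl:6])[Cl:2]`.

What does each reactant bring to the step? One is dichlorocarbene, a neutral carbon with two bonds, both to chlorine. The other is a terminal alkyne: C1 and C4 are joined by a triple bond, and C1 stands at the end of the chain. No atom in either reactant bears a formal charge.

Which bonds must form? C8 has two bonds in the reactant and four in the product. The two new ones run to C1 and to C4: C8-C1 forms and C8-C4 forms. Both new bonds start from one carbon and end at the two carbons of the triple bond. Those two carbons differ as drawn: C4 bears the isopropyl group and C1 bears hydrogen.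

What becomes of the triple bond? C1 and C4 stay joined, and C1-C4 drops to a double bond. The drawn product is therefore a cyclopropene, a three-membered ring that holds this double bond.

What stays where it was? The isopropyl group stays on C4, outside the ring, the hydrogen stays on C1, and both chlorines stay on C8. Nothing leaves: every atom of the two reactants appears in the one product, and that product bears no formal charge either.

How high is the barrier to closing this ring?

Each number in a solvent rests on single points at the gas-phase geometries, in electronic energy at B3LYP-D3(BJ)/def2-SVP, and is set against the gas phase; the barrier is counted from the complex of the two partners; up to 0.5 kcal/mol counts as about the same. The calculation finds a barrier of 2.9 kcal/mol in the gas phase for this step.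

The conductor-like model raises the barrier by 0.3 kcal/mol in acetonitrile and raises it by 0.2 kcal/mol in toluene: both count as about the same as in the gas phase.

SMD lowers the barrier by 0.3 kcal/mol in acetonitrile and lowers it by 0.5 kcal/mol in toluene: both count as about the same as in the gas phase.

Between the conductor-like model and SMD the barrier differs most for toluene: by 0.7 kcal/mol, SMD's being the lower.

Charges are IAO charges. The labelled atoms are C1 and C4 of the triple bond, and C8 with its chlorines Cl2 and Cl6; C8-C1 and C8-C4 form, and C1-C4 drops to a double bond.

The labelled atoms bear 0.14 e less charge, whatever its sign, at the transition state than at the reactant end of the path. Of every 100 steps computed alike whose labelled atoms bear over 0.10 e less charge, signs aside, at the transition state, acetonitrile in the conductor-like model lowers the barrier in 31, leaves it about the same in 38 and raises it in 31: this step is one of the 38 with about the same barrier; in SMD acetonitrile leaves this step's barrier about the same.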